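Which groups sit on the reacting atoms? The reaction as drawn is `CCC[C@:7]1(C)[CH2:3][O:1][C:5]1=O>>CCC[C:7](C)=[C:5]=O.[CH2:3]=[O:1]`. C7 bears a methyl group and an unbranched propyl group, and its two remaining bonds go to C3 and C5, leaving it a quaternary carbon with four different substituents. C3 is a methylene carbon, bonded to C7 and O1. C5 is a carbonyl carbon, bonded to C7 and O1 and joined to its carbonyl oxygen by a double bond. O1 is an ether-type oxygen that links C3 to C5, forming the ester group with C5.

As drawn, from left to right, this step is a [2+2] cycloreversion of a beta-lactone to a ketene and a carbonyl compound.

How are these atoms connected in the reactant? The molecule `CCC[C@:7]1(C)[CH2:3][O:1][C:5]1=O` holds one four-membered ring, and going round it one meets C7, C3, O1 and C5. The carbonyl oxygen stands outside this ring, as do the methyl and propyl groups. C7 is the one stereocentre of the reactant.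

Which bonds are lost? C7-C3 breaks, and O1-C5 breaks in the same step. These two ring bonds share no atom, so the ring opens at two places and the reactant comes apart into two molecules.

What is new in those two molecules? C7-C5 rises to a double bond, which gives the ketene `CCC[C:7](C)=[C:5]=O`: C7 now bears the methyl and propyl groups and a double bond to C5, and is a stereocentre no longer, while C5 bears two double bonds. C3-O1 rises to a double bond, which gives formaldehyde, `C=O`.

Electronic energies in the gas phase, barriers from the reactant at its lowest located minimum; both levels on geometries from B3LYP-D3(BJ)/def2-SVP.

From M06-2X/def2-TZVP to ωB97M-V/def2-TZVP this step's barrier goes from 62.9 kcal/mol to 63.5 kcal/mol: by +0.6 kcal/mol.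

For that change the class's median is +0.7 kcal/mol over 161 steps computed alike; eight of ten lie between +0.1 kcal/mol and +1.6 kcal/mol; this step lies inside that span.

Add the class's median to a barrier at M06-2X/def2-TZVP: in eight of ten or more of these steps the sum lay within 0.9 kcal/mol of the barrier at ωB97M-V/def2-TZVP; on a next step of the class allow for as much.

This step's own sum, 63.6 kcal/mol, misses its barrier at ωB97M-V/def2-TZVP by 0.1 kcal/mol: within the allowance.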